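`Clc1ccc([C:1]#[N+:9][S-:5])cc1.NC(=O)[CH:4]=[CH2:2]`

A chlorophenyl ring sits on C1 and a carboxamide group sits on C4 in the step `Clc1ccc([C:1]#[N+:9][S-:5])cc1.NC(=O)[CH:4]=[CH2:2]>>NC(=O)[C@@H:4]1[C:1](c2ccc(Cl)cc2)=[N:9][S:5][CH2:2]1`. The step drawn here, read from left to right, is a 1,3-dipolar cycloaddition of a nitrile sulfide to an alkene.

The left side holds two molecules. The nitrile sulfide `[S-:5][N+:9]#[C:1]c1ccc(Cl)cc1` has C1 triple-bonded to N9, with a formal positive charge on N9 and a formal negative charge on the terminal sulfur S5. The chlorine of its aryl ring stands para to C1. The partner on the left is acrylamide, `[CH2:2]=[CH:4]C(N)=O`, in which C4 and C2 are joined by a double bond. C4 bears one hydrogen along with the carboxamide group, and C2 is a methylene end with two hydrogens.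

The right side holds one molecule, the dihydroisothiazole `NC(=O)[C@H:4]1[CH2:2][S:5][N:9]=[C:1]1c1ccc(Cl)cc1`. Its five-membered ring contains one sulfur, one nitrogen and three carbons. Two bonds form: C1-C4 and S5-C2. No bond is drawn as gone outright. C4-C2 drops to a single bond, and C1-N9 is drawn as a double bond on the product side. The product carries no formal charges. In it, C1 bears the aryl ring and is bonded to C4 and N9. C4 has four different substituents: its hydrogen, the carboxamide group, C1 and C2, and it is drawn with one defined configuration. S5 is bonded to N9 and C2.

Both levels are run on one set of geometries, from B3LYP-D3(BJ)/def2-SVP; the energies are electronic, in the gas phase; each reaction energy is taken between the separate, relaxed molecules of the two sides. At M06-2X/def2-TZVP this step's reaction energy is -47.6 kcal/mol; at ωB97M-V/def2-TZVP it is -53.6 kcal/mol; that is a shift of -6.0 kcal/mol. For this class (792 counted steps), the shift has a median of -6.0 kcal/mol, eight of ten from -6.6 kcal/mol to -5.3 kcal/mol; this step is among those counted and lies inside that span. Given a further step of the class, take 6.0 kcal/mol off the value at M06-2X/def2-TZVP, and the result estimates its reaction energy at ωB97M-V/def2-TZVP, give or take 0.7 kcal/mol (how far the span above reaches from its median); the margin is on the shift between the two levels alone, not on how accurate either level is. On this step -47.6 kcal/mol less 6.0 kcal/mol gives -53.6 kcal/mol, which is the value computed at ωB97M-V/def2-TZVP to the tenth.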